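On seeing the structures, the forecaster thought of a shift of a carbon substituent from one carbon to its neighbour. Let us draw it so we all have it on the board: the reactant is `[H]/N=[C:8](C(=O)O)\[C:2]([C-:4]=[NH2+:6])=[N:1]\[H]` and the product is `[H]/N=[C:8](/C(=O)O)[C:4](=[C:2]=[NH:1])[NH2:6]`. C8 carries the carboxylic acid group and an imine nitrogen. It is attached to C2 at the start and to C4 at the end. As drawn, C4 bears a formal negative charge and N6 a formal positive one, and the product has no formal charges at all.

The forecaster reasoned that the carbanionic C4 would act as the nucleophile toward C8. It reasoned that the electrons left at C2 would go into a further bond to C4 while C4-N6 would drop to a single bond and N6 would give up its positive charge. The forecaster pictured C8 bridging the two carbons at the transition state, partly bonded to both. It expected a strong driving force, since a charge-separated species would become a neutral one. The forecaster argued that this driving force should pull the transition state toward the reactant side, so that the breaking bond would be stretched only moderately and the forming bond would still be long. For the barrier, the forecaster thought of the cost of bending C8 over the two-carbon unit and of disturbing the ylide conjugation, and it expected the driving force to temper that cost.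

Now we go through what the calculation has. The reacting atoms C8, C2 and C4 form a ring of three atoms at the saddle point, which carries a single imaginary frequency of 568i cm-1. We look at the forming bond and find C8-C4 measuring 1.88 Å at the transition state. On this length, the forecast of 2.05 Å for C8-C4 is 0.17 Å longer than the calculated value. The bond that breaks starts out as C8-C2 measuring 1.50 Å at the reactant end of the path, and the optimised saddle point has C8-C2 measuring 1.77 Å at the transition state. The forecast of 1.85 Å for C8-C2 is 0.08 Å longer than the calculated value and counts as a hit.

Next we ask how the two bonds move along the path: the path has a single stage, and along the path C8-C2 and C8-C4 change together. For the bookkeeping, by bond order is meant the Wiberg bond order in the IAO basis, by charge the IAO charge, at B3LYP-D3(BJ)/def2-SVP. On that scale C8-C4 has made 41% of its change in bond order at the transition state, and C8-C2 has made 48% of its change in bond order. We also note that on average the two forming and breaking bonds stand at 45% of their change in bond order. As to where the saddle point lies on the path, the blind forecast that the transition state would be early does not hold: this is a central transition state.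

That leaves the energies, and a word on convention: what follows is electronic energy at ωB97M-V/def2-TZVP on geometries from B3LYP-D3(BJ)/def2-SVP in the gas phase wherever nothing else is named, with each barrier counted from the minimum at the reactant end of the path. Between the two ends we have a reaction energy of -25.4 kcal/mol in electronic energy between the minima at the two ends of the path at ωB97M-V/def2-TZVP//B3LYP-D3(BJ)/def2-SVP in the gas phase. For the climb, the computed result is a barrier in electronic energy above the minimum at the reactant end of the path at ωB97M-V/def2-TZVP//B3LYP-D3(BJ)/def2-SVP in the gas phase that comes to 29.2 kcal/mol. Set against that number, the blind forecast of 28.0 kcal/mol for the barrier in electronic energy above the minimum at the reactant end of the path at ωB97M-V/def2-TZVP//B3LYP-D3(BJ)/def2-SVP in the gas phase lies 1.2 kcal/mol under the calculated value and counts as a hit.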